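`O=[S@@:1]1[CH2:9][CH:7]=[CH:8][CH2:6][O:5]1>>O=[S:1]=[O:5].[CH2:9]=[CH:7][CH:8]=[CH2:6]`

`COC(OC)[C:7]1=[CH:8][CH2:6][O:5][S@@:1](=O)[CH2:9]1>>COC(OC)[C:7]([CH:8]=[CH2:6])=[CH2:9].O=[S:1]=[O:5]`

The pair shown is made of two reactions of a single class: from left to right as drawn, a retro-hetero-Diels-Alder loss of sulfur dioxide from a sultine to a diene each time.

One group separates the two drawings: C7 bears a hydrogen atom in the hydrogen member and a dimethoxymethyl group in the dimethoxymethyl member. The left-hand side of each reaction is a single molecule with a ring of six atoms, running S1, C9, C7, C8, C6, O5 and back to S1, with a double bond between C7 and C8 and a second oxygen doubly bonded to S1. The right-hand side of each reaction is two separate molecules: sulfur dioxide, which holds S1 and O5, and an open diene, which holds the chain C9, C7, C8, C6. Both ring bonds that join this chain to the sulfur and oxygen atoms are gone: C9-S1 breaks and C6-O5 breaks. C9-C7 rises to a double bond, and so does C8-C6, while C7-C8 drops to a single bond. O5-S1 rises to a double bond. The dimethoxymethyl group stands on C7 on both sides: a ring carbon on the left, an inner carbon of the diene on the right. C7 is itself an atom whose bonds to C9 and C8 change, and it is next to C9, the carbon of the broken C9-S1 bond. C6, the carbon of the broken C6-O5 bond, lies two bonds from C7, with C8 between them.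

Which member has the lower, that is the more negative, reaction energy is said only for differences above 1.0 kcal/mol; neither the kind of energy nor the medium changes: each number is an electronic reaction energy in the gas phase; both reaction energies are defined alike: the difference between the separate, relaxed molecules of the two sides, with the left-hand side subtracted; the structures of reactants and products were optimised once, at B3LYP-D3(BJ)/def2-SVP, and both levels use them.

At B3LYP-D3(BJ)/def2-SVP, 14.4 kcal/mol is computed as the reaction energy of the hydrogen member, 20.7 kcal/mol as that of the dimethoxymethyl member: the hydrogen member is lower in reaction energy by 6.3 kcal/mol.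

At B3LYP-D3(BJ)/def2-TZVP the hydrogen member shows a reaction energy of 4.3 kcal/mol, the dimethoxymethyl member one of 9.8 kcal/mol; the difference comes to 5.5 kcal/mol, and the lower value belongs to the hydrogen member.

The difference, the dimethoxymethyl member's reaction energy less the hydrogen member's, is itself a reaction energy: that of a formal exchange, the dimethoxymethyl member's reaction run forwards and the hydrogen member's run backwards.

On going from B3LYP-D3(BJ)/def2-SVP to B3LYP-D3(BJ)/def2-TZVP the reaction energy of the hydrogen member shifts by -10.1 kcal/mol, the one of the dimethoxymethyl member by -10.9 kcal/mol: the difference goes from +6.3 kcal/mol to +5.5 kcal/mol, a change of 0.8 kcal/mol.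

The count for this class covers 240 pairs built from 221 reactions: 0.2 kcal/mol is the median size of a difference's change, 10.9 kcal/mol that of a reaction energy's shift; in eight pairs out of ten the change is 0.6 kcal/mol or less; 132 pairs can be ranked at B3LYP-D3(BJ)/def2-SVP, and at B3LYP-D3(BJ)/def2-TZVP the ranking is unchanged in 117, reversed in none and lost, as too close, in 15; this pair was itself counted.

If a further pair from the class is to be judged, take the difference at B3LYP-D3(BJ)/def2-TZVP to be its value at B3LYP-D3(BJ)/def2-SVP: within 0.6 kcal/mol of that value eight times out of ten; the lower member stays the lower in 117 of 132 pairs that can be ranked; one reaction energy alone shifts by 10.9 kcal/mol in the median, at least double the 0.2 kcal/mol of a difference; the 0.6 kcal/mol reflects how the differences scatter, not how accurate either level is.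

This pair: a change of 0.8 kcal/mol in the difference, outside the 0.6 kcal/mol that covers eight pairs in ten; and the hydrogen member keeps the lower reaction energy from B3LYP-D3(BJ)/def2-SVP to B3LYP-D3(BJ)/def2-TZVP.

How often such an estimate holds was counted on some computed cases of the class; for further cases it may hold less often.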